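The ethyl member: `CC[N:3]([SiH3:2])[C:6](C)=[O:5]>>CC/[N:3]=[C:6](\C)[O:5][SiH3:2]`. The cyclopropyl member: `C[C:6](=[O:5])[N:3](C1CC1)[SiH3:2]>>C/[C:6]([O:5][SiH3:2])=[N:3]\C1CC1`. The pair shown is made of two reactions of a single class: from left to right as drawn, a 1,3-shift of a silyl group from nitrogen to oxygen each time.

Single change between the two: ethyl on N3 in the ethyl member, cyclopropyl on N3 in the cyclopropyl member. Spelled out, the ethyl member has a two-carbon chain there, and the cyclopropyl member has a three-membered carbon ring joined through one ring carbon. On the left of each stands a silyl amide: N3 carries Si2 and the varied group and has a single bond to C6, and C6 has a double bond to O5. On the right of each stands a silyl imidate. The right-hand side has Si2-O5, a bond missing on the left, and Si2-N3 is gone. N3-C6 rises to a double bond, and C6-O5 drops to a single bond. On both sides the varied group stands directly on N3, an atom whose bonds change, and next to C6.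

Right-hand side less left-hand side, taken between the reactant and the product, each at its lowest located minimum: that is either member's reaction energy; reactants and products keep the structures optimised at B3LYP-D3(BJ)/def2-SVP, where their harmonic frequencies are computed as well; lower means more negative or less positive, and a lower member is named only where the two differ by more than 1.0 kcal/mol; what is compared throughout is the reaction energy at B3LYP-D3(BJ)/def2-SVP in the gas phase; free energy is meant at 298.15 K, with each molecule as an ideal gas at 1 atm. In electronic energy the ethyl member shows a reaction energy of 5.8 kcal/mol, the cyclopropyl member one of 4.0 kcal/mol: a difference of 1.8 kcal/mol, and the cyclopropyl member lies lower. The ethyl member's reaction energy in free energy amounts to 4.5 kcal/mol, the cyclopropyl member's to 3.2 kcal/mol: the cyclopropyl member is lower in reaction energy by 1.3 kcal/mol. The cyclopropyl member's reaction energy less the ethyl member's equals the energy of an exchange on paper, in which the cyclopropyl member's reaction runs forwards and the ethyl member's backwards. On going from electronic energy to free energy the reaction energy of the ethyl member shifts by -1.3 kcal/mol, the one of the cyclopropyl member by -0.8 kcal/mol: the difference goes from -1.8 kcal/mol to -1.3 kcal/mol, a change of 0.5 kcal/mol. The count for this class covers 216 pairs built from 160 reactions: the median shift of a reaction energy is 0.9 kcal/mol in size, the median change of a difference 0.5 kcal/mol; eight in ten differences change by 1.0 kcal/mol or less; a lower member can be named in electronic energy in 95 pairs: in free energy the same member is lower in 66, the other in none, and the call is too close in 29; this pair is part of that count. Given a further pair from this class, carry the difference in electronic energy over unchanged; eight times out of ten the difference in free energy lies within 1.0 kcal/mol of that; of the 95 ranked pairs the ranking survives in 66; for a single reaction energy the median shift is 0.9 kcal/mol, above the difference's 0.5 kcal/mol yet under two times that; the accuracy of the harmonic treatment is not what these counts test. For this pair the rule is off by 0.5 kcal/mol, a miss within the 1.0 kcal/mol that covers eight pairs in ten; the cyclopropyl member stays the lower member, in electronic energy and in free energy.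

How often such an estimate holds was counted on some computed cases of the class; for further cases it may hold less often.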